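Across `O=[S@@:3]1[CH2:4][CH:9]=[CH:5][C@H:8](c2cccc(F)c2)[O:6]1>>O=[S:3]=[O:6].Fc1cccc(/[CH:8]=[CH:5]\[CH:9]=[CH2:4])c1`, the bonds to be broken are C4-S3 and C8-O6, and no pair of atoms that stands unbonded on the left is joined on the right. As drawn, from left to right, this step is a retro-hetero-Diels-Alder loss of sulfur dioxide from a sultine to a diene. The sultine is a six-membered ring that runs S3, C4, C9, C5, C8, O6 and back to S3, with a double bond between C9 and C5. S3 is a stereocentre and bears a further oxygen by a double bond. C4 is a methylene carbon. C8 is also a stereocentre and carries one hydrogen and a meta-fluorophenyl group. Breaking C4-S3 and C8-O6 opens the ring and gives two molecules. One is sulfur dioxide, with S3 bonded to two oxygens, and O6-S3 rises to a double bond. The other is the diene: C4-C9 and C5-C8 each rise to a double bond, and C9-C5 drops to a single bond. C4 is now a terminal methylene, and across C5-C8 the meta-fluorophenyl group on C8 stands cis to C9 as drawn.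

One level throughout, B3LYP-D3(BJ)/def2-SVP, gas phase, geometries and harmonic frequencies included; in this class one molecule passes through the saddle point; each barrier is taken from the reactant at its lowest located minimum. This step's numbers are for its exo transition state. Zero-point energy is what a molecule's vibrations keep at absolute zero; a barrier takes in its change from starting point to saddle point. -1.8 kcal/mol: that is the correction of this step, whose barrier is 21.1 kcal/mol in electronic energy and 19.3 kcal/mol with zero-point energy. -1.7 kcal/mol is the median correction over 324 of the class's steps, and -1.9 kcal/mol to -1.5 kcal/mol holds four in five of them; the step told here lies inside that range. With only the electronic barrier of a further step in hand: take off 1.7 kcal/mol, keep 0.2 kcal/mol as margin; at least four of five counted steps lay inside. On this step the rule predicts 19.4 kcal/mol, the calculation finds 19.3 kcal/mol, 0.1 kcal/mol away, inside the margin.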